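`[CH2:8]=[S+:2][O-:4].O=C/[CH:7]=[CH:6]/c1ccco1`

How far is the barrier of this step corrected, and what margin do I keep on a further step of its class?

The ring of atoms in which the bonds change at the saddle point has five members, C8, S2, O4, C7 and C6, and the reaction as drawn is `[CH2:8]=[S+:2][O-:4].O=C/[CH:7]=[CH:6]/c1ccco1>>O=C[C@H:7]1[O:4][S:2][CH2:8][C@@H:6]1c1ccco1`. The step drawn here, read from left to right, is a 1,3-dipolar cycloaddition of a sulfine (a thiocarbonyl oxide) to an alkene. The sulfine `[CH2:8]=[S+:2][O-:4]` has a methylene end, C8, double-bonded to S2, which carries the positive formal charge; O4 on S2 carries the negative one. The alkene `O=C/[CH:7]=[CH:6]/c1ccco1` brings C6 and C7, joined by a double bond: C6 bears a furyl group, C7 a formyl group, and each has one hydrogen. Two bonds form: the new bond C8-C6 joins the methylene end to the furyl-bearing carbon, and the new bond O4-C7 joins the oxygen to the formyl-bearing carbon. C8-S2 drops to a single bond, and C6-C7 drops to a single bond. The product holds a new saturated ring with sulfur and oxygen side by side, free of formal charges, and C6 and C7 are now stereocentres. The saddle point is exo, with formyl as the reference group, and s-cis.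

In this class two molecules meet at the saddle point; level, geometries and harmonic frequencies: B3LYP-D3(BJ)/def2-SVP, gas phase; both barriers count from the separated molecules. Zero-point energy is what a molecule's vibrations keep at absolute zero; a barrier takes in its change from starting point to saddle point. This step's barrier is 8.8 kcal/mol in electronic energy and 10.3 kcal/mol with zero-point energy: a correction of +1.5 kcal/mol. Over 491 counted steps of the class: a median correction of +1.5 kcal/mol, +1.3 kcal/mol to +1.8 kcal/mol for four in five; this step's correction lies inside that range. With only the electronic barrier of a further step in hand: add 1.5 kcal/mol, keep 0.3 kcal/mol as margin; at least four of five counted steps lay inside. On this step the rule predicts 10.3 kcal/mol, the calculation finds 10.3 kcal/mol, 0.0 kcal/mol away, inside the margin. A basis as small as def2-SVP describes oxidised sulfur poorly. With the geometries unchanged, a better level, ωB97M-V/def2-TZVP, gives this step an electronic barrier of 19.8 kcal/mol.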